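`Fc1ccccc1[C:2]#[N+:1][CH2-:6].C1CC[C:3](=[O:5])C1`

The bonds we have to make are C2-C3 and C6-O5, and here is the reaction on the board: `Fc1ccccc1[C:2]#[N+:1][CH2-:6].C1CC[C:3](=[O:5])C1>>Fc1ccccc1[C:2]1=[N:1][CH2:6][O:5][C:3]12CCCC2`. As drawn, from left to right, this step is a 1,3-dipolar cycloaddition of a nitrile ylide to a carbonyl group. Let us walk along the left-hand side. In `[CH2-:6][N+:1]#[C:2]c1ccccc1F` the chain runs from C2 through N1 to C6. C2 carries the aromatic ring, whose fluorine stands on the carbon next to the one bonded to C2. N1 bears the formal positive charge, and C6 is a methylene end with the formal negative charge. The other reactant, `[O:5]=[C:3]1CCCC1`, is a ketone with a five-membered carbon ring. Its carbonyl carbon is C3 and its oxygen is O5. The outer atoms of the chain, C2 and C6, each take one atom of that carbonyl group: C2 takes C3, and C6 takes O5.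

On the right of the board, `Fc1ccccc1[C:2]1=[N:1][CH2:6][O:5][C:3]12CCCC2` holds a new five-membered ring, which shares one spiro atom with the carbocycle of the ketone. Going round the new ring, we pass C2, N1, C6, O5 and C3 and come back to C2. C3 keeps its two ring carbons and O5, and takes C2 as its fourth neighbour. C6 keeps N1 and takes O5. As drawn, no bond has to be broken outright, N1-C2 drops from a triple to a double bond, and C3-O5 drops to a single bond.

Now we follow the path from the reactant end, and we fix our terms for it. The level is B3LYP-D3(BJ)/def2-SVP in the gas phase, the energies are given in electronic energy and a barrier is counted from the complex of the two partners, unless something else is named. Bond orders are Wiberg bond orders in the IAO basis.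

Where on the path does the transition state lie? The transition state is reached at 44% of the stretch of the path in which the bonds change. At that place we read C2-C3 and C6-O5: the point at 44% of the stretch of the path in which the bonds change has an electronic energy at B3LYP-D3(BJ)/def2-SVP in the gas phase of 14.1 kcal/mol above the complex of the two partners, with 2.12 Å for C2-C3 (bond order 0.36), 2.27 Å for C6-O5 (0.21). How high is the climb to the transition state? The calculation gives a barrier that comes to 14.1 kcal/mol in electronic energy above the complex of the two partners at B3LYP-D3(BJ)/def2-SVP in the gas phase, and beside it stands a barrier that comes to 14.2 kcal/mol in electronic energy above the complex of the two partners at ωB97M-V/def2-TZVP//B3LYP-D3(BJ)/def2-SVP in the gas phase. How far have C2-C3 and C6-O5 come at the transition state? The two forming bonds have made 30% of their change in bond order at the transition state, on average: by that measure (under 40% early, over 60% late) it is early; where it lies on the way, in per cent of the stretch, is another measure.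

We return to C2-C3 and C6-O5: the point at 96% of the stretch of the path in which the bonds change has an electronic energy at B3LYP-D3(BJ)/def2-SVP in the gas phase of 29.0 kcal/mol below the complex of the two partners, with 1.60 Å for C2-C3 (bond order 0.92), 1.58 Å for C6-O5 (0.86). From the point at 96% of that stretch the energy has 13.5 kcal/mol yet to fall to the minimum at the product end of the path. For the step, the calculation finds a reaction energy that comes to -42.5 kcal/mol in electronic energy between the minima at the two ends of the path at B3LYP-D3(BJ)/def2-SVP in the gas phase. This step's reaction energy is better taken from ωB97M-V/def2-TZVP, which on the same geometries gives -49.6 kcal/mol.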